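`C=C/[CH:7]=[N+:8](/C)[CH2-:5].c1cncc([C:9]#[CH:4])c1>>C=C[C@@H:7]1[N:8](C)[CH2:5][C:9](c2cccnc2)=[CH:4]1`

`C=C/[CH:7]=[N+:8](/C)[CH2-:5].COC[C:9]#[CH:4]>>C=C[C@@H:7]1[N:8](C)[CH2:5][C:9](COC)=[CH:4]1`

The pair shown is made of two reactions of a single class: from left to right as drawn, a 1,3-dipolar cycloaddition of an azomethine ylide to an alkyne each time.

The single change between the two reactions is the group on C9: a 3-pyridyl ring in the 3-pyridyl member, a methoxymethyl group in the methoxymethyl member. On the left-hand side of each stand two molecules. One is the same azomethine ylide in both members, with a double bond C7-N8, a formal positive charge on N8 and a formal negative charge on the methylene carbon C5. The other is a terminal alkyne, its triple bond running between C4, which bears hydrogen, and C9, which bears the group. On the right-hand side stands one molecule, built on a five-membered ring of C7, N8, C5, C9 and C4. Two bonds are new in both members: C7-C4 and C5-C9. C7-N8 drops to a single bond, C4-C9 drops to a double bond, and the formal charges on N8 and C5 are gone. The changed group sits directly on an atom whose bonds change, on both sides: C9 is an alkyne carbon on the left-hand side and a ring carbon on the right-hand side, and the group is joined to it through a carbon atom in both members.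

What is compared throughout is the reaction energy at B3LYP-D3(BJ)/def2-SVP in the gas phase; a reaction energy is, for both members, the difference between the separate, relaxed molecules of the two sides, left-hand side subtracted from right-hand side; two reaction energies within 1.0 kcal/mol of each other are too close to call; otherwise the more negative one is named as the lower; reactants and products keep the structures optimised at B3LYP-D3(BJ)/def2-SVP, where their harmonic frequencies are computed as well; in the free energies the temperature is 298.15 K and each molecule is an ideal gas at 1 atm; a product that is one molecule has less free motion than the two reactants had, and only the free energy counts that loss of entropy. Taken in electronic energy, the reaction energy is -77.7 kcal/mol in the 3-pyridyl member's case and -78.4 kcal/mol in the methoxymethyl member's; the two differ by 0.7 kcal/mol: too close to call. The 3-pyridyl member's reaction energy in free energy amounts to -59.2 kcal/mol, the methoxymethyl member's to -60.3 kcal/mol: a difference of 1.1 kcal/mol, and the methoxymethyl member lies lower. The difference, the methoxymethyl member's reaction energy less the 3-pyridyl member's, is itself a reaction energy: that of a formal exchange, the methoxymethyl member's reaction run forwards and the 3-pyridyl member's run backwards. The 3-pyridyl member's reaction energy shifts by +18.5 kcal/mol between electronic energy and free energy; the methoxymethyl member's shifts by +18.1 kcal/mol; that takes the difference from -0.7 kcal/mol to -1.1 kcal/mol: a change of 0.4 kcal/mol. The count for this class covers 545 pairs built from 374 reactions: a pair's difference changes by a median of 0.7 kcal/mol, against 17.7 kcal/mol for a reaction energy alone, both as sizes; in eight pairs out of ten the change is 1.6 kcal/mol or less; ranking is possible in electronic energy for 468 pairs: in free energy the ranking comes out the same in 429, opposite in none, too close to call in 39; this pair was itself counted. If a further pair from the class is to be judged, the difference in free energy can be put equal to the one in electronic energy, a rule that is off by 1.6 kcal/mol or less eight times out of ten; the lower member stays the lower in 429 of 468 pairs that can be ranked; for a single reaction energy the median shift is 17.7 kcal/mol, two times the difference's 0.7 kcal/mol or more; agreement between the two settings is counted; the accuracy of the harmonic treatment is a separate matter. In this pair the difference changes by 0.4 kcal/mol, within the rule's 1.6 kcal/mol; in electronic energy no lower member can be named, while in free energy the methoxymethyl member lies lower.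

How often such an estimate holds was counted on some computed cases of the class; for further cases it may hold less often.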